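`CO[Si:4]C.Clc1ccccc1[SiH3:3]`

Read the two molecules as a synthetic chemist does, from the reacting atoms outward. Si4 carries a methoxy group, a methyl group and nothing else. Si3 carries three hydrogens, among them H3, and a benzene ring with a chlorine on the ring carbon next to the one bonded to Si3. The reaction as drawn is `CO[Si:4]C.Clc1ccccc1[SiH3:3]>>CO[Si@@H:4](C)[SiH2:3]c1ccccc1Cl`. As drawn, from left to right, this step is an insertion of a silylene into the Si-H bond of a hydrosilane. Two bonds form, Si4-Si3 and Si4-H3, and one breaks, Si3-H3. The methoxy group, the methyl group and the chlorinated ring stay as drawn.

What I want to know is how high this step sits and how much that number depends on the level used. The saddle point and the minima on both sides were optimised at B3LYP-D3(BJ)/def2-SVP in the gas phase, and each of the other levels is a single point on those structures. How high is the saddle point at the level of the optimisation? What do the other levels give? And how far does each of them lie from the first number?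

One convention comes before any energy: what follows is electronic energy at B3LYP-D3(BJ)/def2-SVP in the gas phase, with each barrier counted from the separated molecules, wherever nothing else is named. The level of the optimisation gives the step a barrier of 6.9 kcal/mol above the separated molecules, in electronic energy at B3LYP-D3(BJ)/def2-SVP in the gas phase.

The first single point brings a barrier of 15.3 kcal/mol above the separated molecules, in electronic energy at B3LYP/6-31G(d)//B3LYP-D3(BJ)/def2-SVP in the gas phase. The second brings a barrier of 7.2 kcal/mol above the separated molecules, in electronic energy at B3LYP-D3(BJ)/def2-TZVP//B3LYP-D3(BJ)/def2-SVP in the gas phase. Next in line, the third shows a barrier of 7.9 kcal/mol above the separated molecules, in electronic energy at ωB97X-D/def2-SVP//B3LYP-D3(BJ)/def2-SVP in the gas phase. The fourth closes the series with a barrier of 7.6 kcal/mol above the separated molecules, in electronic energy at ωB97X-D/def2-TZVP//B3LYP-D3(BJ)/def2-SVP in the gas phase.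

Now the two ends of the step, taken in the same sequence of levels. The calculation finds a reaction energy of -42.9 kcal/mol between the separate, relaxed molecules of the two sides, in electronic energy at B3LYP-D3(BJ)/def2-SVP in the gas phase. The first single point has a reaction energy of -34.3 kcal/mol between the separate, relaxed molecules of the two sides, in electronic energy at B3LYP/6-31G(d)//B3LYP-D3(BJ)/def2-SVP in the gas phase. The second has a reaction energy of -41.8 kcal/mol between the separate, relaxed molecules of the two sides, in electronic energy at B3LYP-D3(BJ)/def2-TZVP//B3LYP-D3(BJ)/def2-SVP in the gas phase. For the third, the figure is a reaction energy of -44.4 kcal/mol between the separate, relaxed molecules of the two sides, in electronic energy at ωB97X-D/def2-SVP//B3LYP-D3(BJ)/def2-SVP in the gas phase. The fourth gives a reaction energy of -43.7 kcal/mol between the separate, relaxed molecules of the two sides, in electronic energy at ωB97X-D/def2-TZVP//B3LYP-D3(BJ)/def2-SVP in the gas phase.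

Back to the barrier, and to the distance of each single point from the level of the optimisation. For the first single point, with B3LYP-D3(BJ)/def2-SVP as the reference, B3LYP/6-31G(d)//B3LYP-D3(BJ)/def2-SVP gives a barrier, counted from the separated molecules, that is 8.4 kcal/mol higher, in electronic energy in the gas phase. For the second, with B3LYP-D3(BJ)/def2-SVP as the reference, B3LYP-D3(BJ)/def2-TZVP//B3LYP-D3(BJ)/def2-SVP moves the barrier, counted from the separated molecules, by no more than 0.3 kcal/mol, in electronic energy in the gas phase: the two values count as about the same. For the third, with B3LYP-D3(BJ)/def2-SVP as the reference, ωB97X-D/def2-SVP//B3LYP-D3(BJ)/def2-SVP moves the barrier, counted from the separated molecules, by no more than 1.0 kcal/mol, in electronic energy in the gas phase: the two values count as about the same. For the fourth, with B3LYP-D3(BJ)/def2-SVP as the reference, ωB97X-D/def2-TZVP//B3LYP-D3(BJ)/def2-SVP moves the barrier, counted from the separated molecules, by no more than 0.7 kcal/mol, in electronic energy in the gas phase: the two values count as about the same.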